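The ring to watch is the one at the saddle point of `CCC/[C:6](C)=[S+:5]/[O-:3].C[C:8]#[C:7]c1ncco1>>CCC[C@:6]1(C)[S:5][O:3][C:7](c2ncco2)=[C:8]1C`: five reacting atoms, C6, S5, O3, C7 and C8. The step drawn here, read from left to right, is a 1,3-dipolar cycloaddition of a sulfine (a thiocarbonyl oxide) to an alkyne.

On the left, C6 carries a methyl group and a propyl group and is double-bonded to S5. S5 bears the formal positive charge and holds O3, which bears the formal negative charge. The alkyne has a methyl group on C8 and an oxazole ring on C7. Two bonds form: C6-C8 and O3-C7. C6-S5 drops to a single bond, and the triple bond C8-C7 ends up as a double bond in the product. There, C6 is a stereocentre that still carries its methyl and propyl groups, and the formal charges are gone.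

The saddle point and the minima on both sides were optimised at B3LYP-D3(BJ)/def2-SVP. The levels PBE0-D3(BJ)/def2-TZVP and ωB97X-D/def2-TZVP enter as single points on those structures. Two things are open for anyone planning around this step. What does going from the geometry's own level to each of the others do to the barrier? And how high is that barrier at each level? What follows is electronic energy at B3LYP-D3(BJ)/def2-SVP in the gas phase wherever nothing else is named, with each barrier counted from the complex of the two partners.

Start with the shifts. Set against B3LYP-D3(BJ)/def2-SVP, PBE0-D3(BJ)/def2-TZVP//B3LYP-D3(BJ)/def2-SVP raises the barrier, counted from the complex of the two partners, by 3.1 kcal/mol, both in electronic energy in the gas phase. For the remaining level, set against B3LYP-D3(BJ)/def2-SVP, ωB97X-D/def2-TZVP//B3LYP-D3(BJ)/def2-SVP raises the barrier, counted from the complex of the two partners, by 8.7 kcal/mol, both in electronic energy in the gas phase.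

Those are differences, and a plan needs the heights themselves. Keeping the structures of the saddle point and of the minima on both sides as B3LYP-D3(BJ)/def2-SVP gave them, the barrier in electronic energy above the complex of the two partners in the gas phase is 26.4 kcal/mol at B3LYP-D3(BJ)/def2-SVP, 29.5 kcal/mol at PBE0-D3(BJ)/def2-TZVP and 35.1 kcal/mol at ωB97X-D/def2-TZVP.

The other end of the path is the closed ring, and the same three levels apply. The calculation gives a -47.7 kcal/mol reaction energy in electronic energy between the minima at the two ends of the path at B3LYP-D3(BJ)/def2-SVP in the gas phase for this step. Next comes a -41.3 kcal/mol reaction energy in electronic energy between the minima at the two ends of the path at PBE0-D3(BJ)/def2-TZVP//B3LYP-D3(BJ)/def2-SVP in the gas phase. The third figure in my notes is a -38.5 kcal/mol reaction energy in electronic energy between the minima at the two ends of the path at ωB97X-D/def2-TZVP//B3LYP-D3(BJ)/def2-SVP in the gas phase.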